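The forecaster was shown only the structures, the bonds that change, the level, the medium and the question, and it was shown no number of the calculation. The step as drawn is `COc1cc(OC)cc(C2=C(c3cc(OC)cc(OC)c3)C(C)(C)[N:2](CCC[CH2:5][Br:9])C2(C)C)c1>>COc1cc(OC)cc(C2=C(c3cc(OC)cc(OC)c3)C(C)(C)[N+:2]3(CCC[CH2:5]3)C2(C)C)c1.[Br-:9]`. The reaction is a ring closure in which an amine displaces bromide from its own chain. In the reactant, N2 carries a chain of four carbons, and the terminal carbon of that chain, C5, bears Br9. Both ring carbons beside N2 carry two methyl groups. The same ring holds a carbon-carbon double bond with two dimethoxyphenyl groups, and no bond of those groups changes in this step. N2-C5 forms and C5-Br9 breaks. The product holds a new five-membered ring. In that product N2 has four bonds to carbon and a formal positive charge, and bromide is the second product. Throughout, bond orders are Wiberg's, from GFN2-xTB.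

The forecaster reasoned that a neutral molecule would give separated charges here, with only their mutual attraction to stabilise them. The forecaster thought that the tether would bend the angle of attack at some cost in energy. It reasoned that the four methyl groups would press against the new ring methylene groups at the transition state. It concluded that the barrier should stand above that of an unhindered amino bromide. It expected the same hindrance to keep N2-C5 fairly long at the transition state, beyond a normal ammonium bond. It expected the charge separation to show in a stretched C5-Br9 at the saddle point.

Two questions go to the calculation: how high the barrier stands, and how long the two changing bonds are at the saddle point. A neural network potential, OrbMol v2, supplied both geometries and energies. Barriers are measured from the minimum at the reactant end of the path and given as gas-phase electronic energy, where nothing else is named. The calculation yields a barrier that comes to 30.5 kcal/mol. The blind forecast of 27.0 kcal/mol for the barrier was 3.5 kcal/mol too low. The step carries a reaction energy of 3.9 kcal/mol between the minima at the two ends of the path, where the products lie together as an ion pair. Only one starting conformer was followed.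

Turning to geometry, the reactant has C5-Br9 measuring 1.95 Å at the reactant end of the path. The saddle point shows C5-Br9 measuring 2.53 Å at the transition state. The forecast of 2.55 Å for C5-Br9 was 0.02 Å too long. That same structure carries a bond order of 0.51 for C5-Br9, and beside it stands a bond order of 0.36 for N2-C5. The product has N2-C5 measuring 1.52 Å at the product end of the path. The optimised saddle point has N2-C5 measuring 2.02 Å at the transition state. The forecast of 2.08 Å for N2-C5 was 0.06 Å too long. The potential learned to reproduce ωB97M-V/def2-TZVPD energies and forces. The reaction energy is uphill only because nothing solvates the ions in the gas phase: in a polar solvent such a ring closure runs downhill, to the ammonium salt.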